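At the reactant end of the path lies `C/N=C/Oc1ccc(C(C)(C)C)cn1`, and its labelled form `CC(C)(C)c1cc[c:5]([O:9]/[CH:4]=[N:3]/C)nc1` tells which atoms to watch. A six-membered ring with one ring nitrogen carries a tert-butyl group, and at C5, the ring carbon next to that nitrogen, it carries O9. O9 is joined in turn to C4, a carbon with one hydrogen, and C4 is double-bonded to N3. N3 bears a methyl group and has no bond to the ring.

The whole change as drawn is `CC(C)(C)c1cc[c:5]([O:9]/[CH:4]=[N:3]/C)nc1>>CC(C)(C)c1cc[c:5]([N:3](C)[CH:4]=[O:9])nc1`. As drawn, from left to right, this step is a Chapman rearrangement.

The product is `C[N:3]([CH:4]=[O:9])[c:5]1ccc(C(C)(C)C)cn1`. Counting outward from the ring, the reactant chain reads C5, O9, C4, N3. In the product N3 stands on C5 and carries both the methyl group and C4, and C4 carries O9. So C5 trades O9 for N3 as its partner outside the ring. C5-N3 is the new bond and C5-O9 is lost. In the chain, O9-C4 rises to a double bond and C4-N3 drops to a single bond. The ring and the tert-butyl group are drawn alike on both sides.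

Two conventions hold from here on. The level is B3LYP-D3(BJ)/def2-SVP in the gas phase, the energies are given in electronic energy and a barrier is counted from the minimum at the reactant end of the path, unless something else is named. By bond order is meant the Wiberg bond order in the IAO basis.

How far do N3 and O9 stand from C5 on the climb? The point at 1% of the stretch of the path in which the bonds change has an electronic energy at B3LYP-D3(BJ)/def2-SVP in the gas phase of 19.3 kcal/mol above the minimum at the reactant end of the path, with 2.23 Å for C5-N3 (bond order 0.06), 1.43 Å for C5-O9 (0.90).

The path has a single stage. Where does the transition state lie within that stretch? The transition state is reached at 36% of the stretch of the path in which the bonds change.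

How high does the energy stand at that point? The climb comes out as a 39.5 kcal/mol barrier in electronic energy above the minimum at the reactant end of the path at B3LYP-D3(BJ)/def2-SVP in the gas phase. Beside it stands a 41.3 kcal/mol barrier in electronic energy above the minimum at the reactant end of the path at ωB97M-V/def2-TZVP//B3LYP-D3(BJ)/def2-SVP in the gas phase.

Does the transition state count as early or late, going by the bonds at C5? Early or late is judged here by the bond orders: on average the two forming and breaking bonds have come 45% of their way at the transition state (early under 40%, late over 60%), which makes it central; the place on the way, in per cent of the stretch, is a second measure.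

Back at C5, the two bonds to N3 and O9 remain to be read. What do C5-N3 and C5-O9 look like at the saddle point? The point at 36% of the stretch of the path in which the bonds change has an electronic energy at B3LYP-D3(BJ)/def2-SVP in the gas phase of 39.5 kcal/mol above the minimum at the reactant end of the path, with 1.87 Å for C5-N3 (bond order 0.47), 1.75 Å for C5-O9 (0.51). At 36% of that stretch the path is not yet at its end: the energy there lies 64.3 kcal/mol above the minimum at the product end of the path. The step has a -24.8 kcal/mol reaction energy in electronic energy between the minima at the two ends of the path at B3LYP-D3(BJ)/def2-SVP in the gas phase.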